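The question is which bonds have to be made and broken in `O=[C:6]=[CH:3]/[CH:5]=[CH:4]\[CH:2]=[CH:7]/C1CCC1>>O=[C:6]1[CH:3]=[CH:5][CH:4]=[CH:2][C@H:7]1C1CCC1`, and what barrier the step has. The step drawn here, read from left to right, is a six-electron ring closure of a dienylketene to a cyclohexa-2,4-dienone. C6-C7 has to be made, and no bond has to be broken outright. In the open-chain reactant, C6 is the ketene carbon: it carries the oxygen by a double bond and is joined to C3 by a second double bond. From C3 the chain runs through C5, C4 and C2 to C7, with double bonds at C5-C4 and C2-C7, and the C5-C4 double bond is drawn cis, with C3 and C2 on one side. C3, C5, C4 and C2 each carry one hydrogen; C7, the other end of the chain, carries a hydrogen and a cyclobutyl ring. C6-C7 forms; C6-C3, C5-C4 and C2-C7 each drop to a single bond; C3-C5 and C4-C2 each rise to a double bond. The product has a new six-membered carbon ring, in which C6 is now a ketone carbon and C7 a stereocentre bearing hydrogen, the cyclobutyl ring and the new bond to C6. Both barriers are electronic energies in the gas phase, counted from the minimum at the reactant end of the path, on geometries from B3LYP-D3(BJ)/def2-SVP. +3.9 kcal/mol: by so much this step's barrier moves from B3LYP-D3(BJ)/def2-SVP, 11.3 kcal/mol, to ωB97M-V/def2-TZVP, 15.2 kcal/mol. The 62 steps of its class computed alike show +3.7 kcal/mol in the median for that change, eight of ten between +3.3 kcal/mol and +3.9 kcal/mol: this step lies at the upper edge of that span. For a next step of this class computed alike, add the class's median to its barrier at B3LYP-D3(BJ)/def2-SVP and allow 0.4 kcal/mol either way for the barrier at ωB97M-V/def2-TZVP: it held in eight of ten or more of these steps. This step itself: 11.3 kcal/mol at B3LYP-D3(BJ)/def2-SVP against 15.2 kcal/mol at ωB97M-V/def2-TZVP, 3.9 kcal/mol apart; with the median added 15.0 kcal/mol, 0.2 kcal/mol apart: within the allowance. This step is one of the 62 steps counted.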